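What sits on the reacting atoms? In `c1cc([C:5]2=[CH:1][CH:4]=[CH:9]C[CH2:8]2)ccn1` a six-membered carbocycle carries a pyridyl group on C5. C5 is drawn doubly bonded to C1, and C4 doubly bonded to C9. C8, the saturated neighbour of C5, bears H8.

Which bonds must change to reach `c1cc([C:5]2=[CH:8]C[CH2:9][CH:4]=[CH:1]2)ccn1`? H8-C8 breaks and H8-C9 forms. C8-C5 rises to a double bond and C1-C4 rises to a double bond. C5-C1 drops to a single bond and C4-C9 drops to a single bond. The pyridyl group stays on C5.

What would one say from the structures alone? The forecaster reasoned that the ring keeps the two end carbons of the shift close to each other. It reasoned that a bond from carbon to hydrogen must still be partly given up at the top. The forecaster thought that the pyridyl group takes no direct part and should change the climb only slightly. In the forecaster's view the aryl group stood at the end of the diene in the reactant and at an inner carbon in the product. The forecaster concluded that the product should profit somewhat less from conjugation and should lie slightly above the reactant.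

How are the energies counted? A convention comes first: unless something else is named, an energy here is an electronic energy at ωB97M-V/def2-TZVP on geometries from B3LYP-D3(BJ)/def2-SVP in the gas phase, and a barrier is counted from the reactant at its lowest located minimum.

How high is the climb? The computed answer is a barrier of 45.1 kcal/mol in electronic energy above the reactant at its lowest located minimum at ωB97M-V/def2-TZVP//B3LYP-D3(BJ)/def2-SVP in the gas phase. The blind forecast of 40.0 kcal/mol for the barrier in electronic energy above the reactant at its lowest located minimum at ωB97M-V/def2-TZVP//B3LYP-D3(BJ)/def2-SVP in the gas phase lies 5.1 kcal/mol under the calculated value.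

Where does the product end up? For the balance between the two sides, the blind forecast of 1.5 kcal/mol for the reaction energy in electronic energy between the separate, relaxed molecules of the two sides at ωB97M-V/def2-TZVP//B3LYP-D3(BJ)/def2-SVP in the gas phase lies 0.8 kcal/mol over the calculated value and counts as a hit.

What do other levels give for the same saddle point? Side by side, on the geometries optimised at B3LYP-D3(BJ)/def2-SVP, the saddle point's and those of the minima on both sides, the barrier in electronic energy above the reactant at its lowest located minimum in the gas phase comes to 44.5 kcal/mol at B3LYP-D3(BJ)/def2-SVP, 45.0 kcal/mol at B3LYP-D3(BJ)/def2-TZVP, 42.6 kcal/mol at PBE0-D3(BJ)/def2-SVP, 46.0 kcal/mol at ωB97X-D/def2-TZVP and 45.1 kcal/mol at ωB97M-V/def2-TZVP.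

How do these stand against the geometry's own level? With the other basis set, set against B3LYP-D3(BJ)/def2-SVP, B3LYP-D3(BJ)/def2-TZVP//B3LYP-D3(BJ)/def2-SVP moves the barrier, counted from the reactant at its lowest located minimum, by 0.5 kcal/mol, which counts as about the same, both in electronic energy in the gas phase. With the second functional, set against B3LYP-D3(BJ)/def2-SVP, PBE0-D3(BJ)/def2-SVP//B3LYP-D3(BJ)/def2-SVP lowers the barrier, counted from the reactant at its lowest located minimum, by 1.9 kcal/mol, both in electronic energy in the gas phase. Finally, set against B3LYP-D3(BJ)/def2-SVP, ωB97X-D/def2-TZVP//B3LYP-D3(BJ)/def2-SVP raises the barrier, counted from the reactant at its lowest located minimum, by 1.5 kcal/mol, both in electronic energy in the gas phase.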